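`C[C:7](C)=[N+:9]=[N-:6].CC[C:3]#[C:5]C`

Which bonds have to be made and broken, and between which of the atoms C3, C5, C7, N6 and N9, in `C[C:7](C)=[N+:9]=[N-:6].CC[C:3]#[C:5]C>>CC[C:3]1=[C:5](C)[N:6]=[N:9][C:7]1(C)C`? The step drawn here, read from left to right, is a 1,3-dipolar cycloaddition of a diazo compound to an alkyne. On the left you have the diazo compound: C7 carries two methyl groups and is double-bonded to N9, which bears the formal plus charge, and N9 is double-bonded to the terminal N6, which bears the formal minus charge. Beside it stands the alkyne, with its triple bond between C3 and C5. What sits on those two carbons? C3 carries an ethyl group, C5 a methyl group. Which new bonds do you draw? Two bonds form: C7-C3 joins the carbon end of the diazo compound to the ethyl-bearing alkyne carbon, and N6-C5 joins the terminal nitrogen to the methyl-bearing one. Does any bond break outright? None does, as drawn: C7-N9 drops to a single bond, and C3-C5 drops to a double bond. What do you get on the right? You get a ring of five atoms in the order C3, C5, N6, N9, C7, and neither nitrogen bears a formal charge. No structure was relaxed in a solvent model: each such model acts on the gas-phase geometries as they are; barriers are heights above the separated molecules; every barrier here is an electronic energy at B3LYP-D3(BJ)/def2-SVP. From the gas phase to a conductor-like polarizable continuum model of toluene this step's barrier goes from 12.6 kcal/mol to 13.5 kcal/mol; that makes a shift of +0.9 kcal/mol. Looking at all 739 counted steps of this class, the median shift of the barrier is +1.0 kcal/mol; eight of ten lie between +0.1 kcal/mol and +1.7 kcal/mol; this step belongs to those counted and lies within that span. Should a further step of the class come up, the class's rule gives that step's barrier in the conductor-like model of toluene as the one in the gas phase plus 1.0 kcal/mol; the margin that goes with the estimate is 0.9 kcal/mol (so far does the span reach from its median); what the margin covers is the shift's spread among the counted steps, not a model's error; at 0.9 kcal/mol the margin is over half of the median's 1.0 kcal/mol: the rule says which way the barrier shifts rather than how far. This step's barrier by the rule is 12.6 kcal/mol plus 1.0 kcal/mol, which is 13.6 kcal/mol; in the conductor-like model of toluene the calculation finds 13.5 kcal/mol; the gap, 0.1 kcal/mol, lies inside the margin; the barrier in the gas phase, left as it is, lies 0.9 kcal/mol from the value computed in the conductor-like model of toluene.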